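I start with what is drawn. The reactant is `[H]/[N:6]=[C:7](C=O)/[C:3](N)=[CH:9]\[NH2:4]`. N6 is an imine nitrogen, doubly bonded to C7. C7 also carries a formyl group. Next along the chain comes C3, which bears an amino group. C3 is doubly bonded to C9, and C9 carries N4, an amino nitrogen that holds H4.

The product is `[H]/[N:4]=[CH:9]/[C:3](N)=[C:7](/C=O)[NH2:6]`. Now the former H4 sits on N6, and N4 is the imine nitrogen. I list what has to happen. N4-H4 breaks. N6-H4 forms. In the drawing, N4-C9 rises to a double bond, C3-C9 drops to a single bond, C3-C7 rises to a double bond, and C7-N6 drops to a single bond. The formyl group and the amino group stay where they are. One hydrogen moves from one end of a five-atom chain to the other.

What would one expect without any number? The forecaster reasoned that the drawn stereochemistry already sets H4 close to N6. It expected that no rotation would have to come in front of the transfer. The forecaster thought the heavy atoms would hardly have to move, so it expected a single smooth stage and a cheap climb. The forecaster judged the two nitrogens alike in basicity, and it expected the saddle point near the midpoint of the transfer. The forecaster pictured the loss of the old bond to H4 and the making of the new one as changes that would fall in the same region of the path.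

Now I walk the path. Two conventions come in here. For the energies, energies are given in electronic energy at B3LYP-D3(BJ)/def2-SVP in the gas phase, unless something else is named, and a barrier is counted from the minimum at the reactant end of the path. For the bonds, by bond order is meant the Wiberg bond order in the IAO basis, by charge the IAO charge.

I look at H4 on the reactant side of the climb and ask how it stands between its two nitrogens. In the calculation, 26% into the stretch of the path in which the bonds change, the electronic energy at B3LYP-D3(BJ)/def2-SVP in the gas phase stands at 2.9 kcal/mol above the minimum at the reactant end of the path; N6-H4 is 1.54 Å long (bond order 0.20), N4-H4 is 1.05 Å long (0.69).

Next question: how high is the top? The path passes over a barrier of 5.0 kcal/mol in electronic energy above the minimum at the reactant end of the path at B3LYP-D3(BJ)/def2-SVP in the gas phase. A single-point energy on the same geometries yields a barrier of 9.8 kcal/mol in electronic energy above the minimum at the reactant end of the path at ωB97M-V/def2-TZVP//B3LYP-D3(BJ)/def2-SVP in the gas phase. Regarding the height, the blind forecast of 9.0 kcal/mol for the barrier in electronic energy above the minimum at the reactant end of the path at B3LYP-D3(BJ)/def2-SVP in the gas phase was 4.0 kcal/mol too high.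

Where on the path is that top? The transition state lies at 42% of the stretch of the path in which the bonds change. On its position: the blind forecast that the transition state would be central holds: judged by how far the bond changes have come, the transition state is central.

How do the two bonds to H4 stand against each other there? At the transition state, N4-H4 and N6-H4 are about equally far along. Turning to the sequence, the blind forecast that the two bonds would change together along the path is left without a verdict here.

How many stages does the profile have? The forecast that the path would run in one stage holds: the path has a single stage.

I finish at the product end and look at H4 again, now beside N6. There, 96% into the stretch of the path in which the bonds change, the electronic energy at B3LYP-D3(BJ)/def2-SVP in the gas phase stands at 4.5 kcal/mol below the minimum at the reactant end of the path; N6-H4 is 1.03 Å long (bond order 0.79), N4-H4 is 1.75 Å long (0.12).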